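Look first at what sits on the reacting atoms in `C[C:9](=[CH2:4])[C:2](F)=[CH2:3].COC(=O)C[CH:6]=[O:8]>>COC(=O)C[C@H:6]1[CH2:3][C:2](F)=[C:9](C)[CH2:4][O:8]1`. On the four-carbon chain, a fluorine sits on C2 and a methyl group on C9, the two inner atoms, while C3 and C4 are methylene ends. The other molecule has a carbonyl group made of C6 and O8, and C6 also carries a methylene group attached to the ester group. What has to change? C3-C6 forms and C4-O8 forms, which closes a six-membered ring of C2, C3, C4, C6, C9 and O8. As drawn, C2-C9 rises to a double bond, while C3-C2, C9-C4 and C6-O8 each drop to a single bond. As drawn, from left to right, this step is a hetero-Diels-Alder reaction of a diene with a heterodienophile.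

How high is the climb, and where does the path end? From the structures alone, one would expect a carbonyl cycloaddition with a simple aldehyde to be slower than its all-carbon counterpart. The forecaster reasoned that the ester group should act on C6 only weakly through induction. It expected the diene to pay a small cost for reaching its planar form. The forecaster reasoned that a strong carbonyl pi bond and a carbon-carbon pi bond would be traded for two new sigma bonds. It concluded that the step should run downhill but less so than its all-carbon counterpart.

One saddle point can carry several numbers. What exactly is being counted here? What follows is electronic energy at ωB97M-V/def2-TZVP on geometries from B3LYP-D3(BJ)/def2-SVP in the gas phase, with each barrier counted from the separated molecules, wherever nothing else is named. The calculation arrives at a barrier that comes to 24.3 kcal/mol in electronic energy above the separated molecules at ωB97M-V/def2-TZVP//B3LYP-D3(BJ)/def2-SVP in the gas phase. The blind forecast of 27.0 kcal/mol for the barrier in electronic energy above the separated molecules at ωB97M-V/def2-TZVP//B3LYP-D3(BJ)/def2-SVP in the gas phase came out 2.7 kcal/mol too high.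

Does that figure depend on the method applied to the same structures? On the geometries optimised at B3LYP-D3(BJ)/def2-SVP, the saddle point's and those of the minima on both sides, the barrier in electronic energy above the separated molecules in the gas phase comes to 18.7 kcal/mol at B3LYP-D3(BJ)/def2-SVP, 23.9 kcal/mol at M06-2X/6-311+G(d,p), 23.8 kcal/mol at ωB97X-D/6-311+G(d,p) and 24.3 kcal/mol at ωB97M-V/def2-TZVP. Two of those gaps can be stated directly. Set against B3LYP-D3(BJ)/def2-SVP, M06-2X/6-311+G(d,p)//B3LYP-D3(BJ)/def2-SVP raises the barrier, counted from the separated molecules, by 5.2 kcal/mol; both barriers are in electronic energy in the gas phase. Set against B3LYP-D3(BJ)/def2-SVP, ωB97X-D/6-311+G(d,p)//B3LYP-D3(BJ)/def2-SVP raises the barrier, counted from the separated molecules, by 5.1 kcal/mol; both barriers are in electronic energy in the gas phase.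

And does a surrounding medium move the barrier? Acetonitrile has been tried in two continuum models: going from the gas phase to a conductor-like polarizable continuum model of acetonitrile at B3LYP-D3(BJ)/def2-SVP, in electronic energy, moves the barrier, counted from the separated molecules, by 0.3 kcal/mol: the two values count as about the same; going from the gas phase to the SMD (solvation model based on density) continuum model of acetonitrile at B3LYP-D3(BJ)/def2-SVP, in electronic energy, moves the barrier, counted from the separated molecules, by 0.1 kcal/mol: the two values count as about the same. Toluene has had the same two treatments: going from the gas phase to a conductor-like polarizable continuum model of toluene at B3LYP-D3(BJ)/def2-SVP, in electronic energy, moves the barrier, counted from the separated molecules, by 0.2 kcal/mol: the two values count as about the same; going from the gas phase to the SMD (solvation model based on density) continuum model of toluene at B3LYP-D3(BJ)/def2-SVP, in electronic energy, moves the barrier, counted from the separated molecules, by 0.0 kcal/mol: the two values count as about the same.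

Where does the step lead? The step has a -26.4 kcal/mol reaction energy in electronic energy between the minima at the two ends of the path at ωB97M-V/def2-TZVP//B3LYP-D3(BJ)/def2-SVP in the gas phase. It also shows a -25.4 kcal/mol reaction energy in electronic energy between the minima at the two ends of the path at B3LYP-D3(BJ)/def2-SVP in the gas phase. Then comes a -30.1 kcal/mol reaction energy in electronic energy between the separate, relaxed molecules of the two sides at ωB97M-V/def2-TZVP//B3LYP-D3(BJ)/def2-SVP in the gas phase. The blind forecast of -25.0 kcal/mol for the reaction energy in electronic energy between the separate, relaxed molecules of the two sides at ωB97M-V/def2-TZVP//B3LYP-D3(BJ)/def2-SVP in the gas phase came out 5.1 kcal/mol too high.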